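What sits on the reacting atoms as drawn? In `CC(C)(C)C[S:3][O:4][CH2:1][C:2]#[C:5]C>>CC(C)(C)C[S@@:3]([C:5](C)=[C:2]=[CH2:1])=[O:4]`, S3 carries a neopentyl group and is bonded to O4, and O4 links S3 to C1. C1 is a methylene carbon with two hydrogens, joined to C2. C2 bears no hydrogen and no other group, and its triple bond runs to C5, which carries a methyl group. The tert-butyl end of the neopentyl group stands one carbon away from S3.

The step drawn here, read from left to right, is a [2,3]-sigmatropic rearrangement of a propargylic sulfenate to an allenyl sulfoxide.

Which atoms take part? They form the open chain S3, O4, C1, C2, C5 of the reactant `C[C:5]#[C:2][CH2:1][O:4][S:3]CC(C)(C)C`, with S3 and C5 at its two ends. These two end atoms share no bond in the reactant. At the saddle point the five reacting atoms form a ring of five atoms.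

Which bonds are made and which are lost? One bond forms and one breaks. C5-S3 forms, joining the sulfur to the alkyne carbon that bears the methyl group. C1-O4 breaks, and this separates the oxygen from the methylene carbon.

What happens to the other three bonds? Each keeps its two atoms. C2-C1 rises to a double bond. O4-S3 rises to a double bond. C5-C2 drops from the triple bond of the reactant to a double bond.

What is new in the product `[CH2:1]=[C:2]=[C:5](C)[S@@:3](=[O:4])CC(C)(C)C`? There are two new units: the allene of C1, C2 and C5, with the methyl group and S3 on C5, and the sulfinyl sulfur S3, which bears O4, the neopentyl group and C5 and is drawn with a defined configuration.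

Counted from the reactant at its lowest located minimum; in this class one molecule passes through the saddle point; all at B3LYP-D3(BJ)/def2-SVP in the gas phase, the geometries and harmonic frequencies too.

Added here is the change in zero-point energy, the energy that a molecule's vibrations keep even at absolute zero.

This reaction's barrier: 23.3 kcal/mol in electronic energy, 21.7 kcal/mol with zero-point energy; the correction is -1.6 kcal/mol.

66 reactions of the class are counted: their median correction is -1.5 kcal/mol, and four of five run from -1.8 kcal/mol to -1.3 kcal/mol.

Among these reactions a correction of -1.5 kcal/mol brought the electronic barrier to the one with zero-point energy, within a margin of 0.3 kcal/mol, in at least four cases in five.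

Here: 23.3 kcal/mol less 1.5 kcal/mol leaves 21.8 kcal/mol, against 21.7 kcal/mol computed: 0.1 kcal/mol apart, inside the margin.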